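`CCO[C@@]1(C)C[C@@H:8]2[N:7]=[N:6][C@@:3]1(C)[N:9]=[N:2]2`

No bond has to be made between atoms that are apart in the reactant; C3-N9 and N2-C8 break. Around them the bond orders change: N9-N2 rises to a triple bond, C3-N6 and C8-N7 each rise to a double bond, and N7-N6 drops to a single bond. The reactant `CCO[C@@]1(C)C[C@H:8]2[N:2]=[N:9][C@:3]1(C)[N:6]=[N:7]2` is a bicyclic ring system with C3 and C8 as its bridgeheads. Three bridges span them: N6 and N7 in one, N9 and N2 in a second, and in the third a methylene group and a ring carbon that bears an ethoxy group and a methyl group. C3 carries a methyl group of its own, C8 a hydrogen. With N9 and N2 gone as the nitrogen molecule, the six-membered ring of `CCO[C@@]1(C)CC=NN=C1C` remains.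

The saddle point and the minima on both sides were optimised at B3LYP-D3(BJ)/def2-SVP, and the two further levels in this discussion are single points on those structures. What does each of them do to the barrier of this step? How high is that barrier at each level? And what is the energy of the whole step at each level?

What follows is electronic energy at B3LYP-D3(BJ)/def2-SVP in the gas phase wherever nothing else is named, with each barrier counted from the reactant at its lowest located minimum. In the calculation, for the first of the two single-point levels, going from B3LYP-D3(BJ)/def2-SVP to M06-2X/def2-TZVP//B3LYP-D3(BJ)/def2-SVP, in electronic energy in the gas phase, raises the barrier, counted from the reactant at its lowest located minimum, by 1.6 kcal/mol. For the second, going from B3LYP-D3(BJ)/def2-SVP to PBE0-D3(BJ)/def2-SVP//B3LYP-D3(BJ)/def2-SVP, in electronic energy in the gas phase, raises the barrier, counted from the reactant at its lowest located minimum, by 3.4 kcal/mol.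

Now the barriers themselves. Keeping the structures of the saddle point and of the minima on both sides as B3LYP-D3(BJ)/def2-SVP gave them, the barrier in electronic energy above the reactant at its lowest located minimum in the gas phase is 8.8 kcal/mol at B3LYP-D3(BJ)/def2-SVP, 10.4 kcal/mol at M06-2X/def2-TZVP and 12.2 kcal/mol at PBE0-D3(BJ)/def2-SVP.

There remains the whole step, from the bicyclic reactant to the six-membered ring and the nitrogen molecule. For it the calculation gives a reaction energy in electronic energy between the separate, relaxed molecules of the two sides at B3LYP-D3(BJ)/def2-SVP in the gas phase that comes to -33.1 kcal/mol. Beside that stands a reaction energy in electronic energy between the separate, relaxed molecules of the two sides at M06-2X/def2-TZVP//B3LYP-D3(BJ)/def2-SVP in the gas phase that comes to -38.2 kcal/mol. The third entry is a reaction energy in electronic energy between the separate, relaxed molecules of the two sides at PBE0-D3(BJ)/def2-SVP//B3LYP-D3(BJ)/def2-SVP in the gas phase that comes to -25.0 kcal/mol.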